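`CC(=O)[N-:8][N+:1](C)=[CH2:9].Clc1cccc([C:2]#[CH:7])c1`

Both reactions start from the same molecule, `CC(=O)[N-:8][N+:1](C)=[CH2:9]`. N1 carries a methyl group and is doubly bonded to the methylene end C9, and N8, next to it, carries an acetyl group and the formal negative charge. The other reactant is a terminal alkyne in both cases, and both reactions follow one drawn plan: C9-C2 forms, N8-C7 forms, C9-N1 drops to a single bond, and C2-C7, a triple bond in the alkyne, is drawn double in the product. Each drawn product contains a five-membered ring with two adjacent nitrogen atoms.

The 3-chlorophenyl member is `CC(=O)[N-:8][N+:1](C)=[CH2:9].Clc1cccc([C:2]#[CH:7])c1>>CC(=O)[N:8]1[N:1](C)[CH2:9][C:2](c2cccc(Cl)c2)=[CH:7]1`, and the cyanomethyl member is `CC(=O)[N-:8][N+:1](C)=[CH2:9].N#CC[C:2]#[CH:7]>>CC(=O)[N:8]1[N:1](C)[CH2:9][C:2](CC#N)=[CH:7]1`. The one difference is the group on C2: a 3-chlorophenyl ring in the one, a cyanomethyl group in the other. C2 is itself an atom that gains a bond in this step, and C7, its neighbour, carries a hydrogen atom in both alkynes.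

Three questions open up. What does the exchange of this group do to the barrier? How far has each new bond come at the transition state, beginning with C9-C2 at the changed atom and going on to N8-C7 at its neighbour? And where does the step end in energy?

Unless the sentence names something else, read every energy as electronic energy at ωB97M-V/def2-TZVP on geometries from B3LYP-D3(BJ)/def2-SVP in the gas phase and every barrier as measured from the separated molecules. For this pair, the calculation finds that going from the cyanomethyl member to the 3-chlorophenyl member raises the barrier in electronic energy above the separated molecules at ωB97M-V/def2-TZVP//B3LYP-D3(BJ)/def2-SVP in the gas phase by 1.4 kcal/mol, from 11.3 kcal/mol to 12.7 kcal/mol.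

Now the transition states, bond by bond. Bond orders are Wiberg bond orders in the IAO basis, at B3LYP-D3(BJ)/def2-SVP. C9-C2 is the bond to ask about at the changed atom, and its progress is read against that of N8-C7. Member by member, C9-C2 and N8-C7 are about equally far along at the transition state of the cyanomethyl member, while N8-C7 and C9-C2 are about equally far along at the transition state of the 3-chlorophenyl member. Along the path, the transition state is early in both members. Set side by side, the two members are about the same in the mean share of their change in bond order that the two forming bonds have made, the share of its change in bond order that C9-C2 has made, the share of its change in bond order that N8-C7 has made and the synchronicity, all at the transition state.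

The step ends in the ring-closed products, and the reaction energy in electronic energy between the separate, relaxed molecules of the two sides at ωB97M-V/def2-TZVP//B3LYP-D3(BJ)/def2-SVP in the gas phase for the 3-chlorophenyl member, -64.2 kcal/mol, is higher than that for the cyanomethyl member, -66.3 kcal/mol. A final look goes to the two barriers: the barrier in electronic energy above the separated molecules at B3LYP-D3(BJ)/def2-SVP in the gas phase for the 3-chlorophenyl member, 7.6 kcal/mol, is higher than that for the cyanomethyl member, 6.1 kcal/mol.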